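Begin with the groups on the drawing: `O=[C:4]=[CH2:6].C[Si](C)(C)[C:5]#[CH:8]>>C[Si](C)(C)[C:5]1=[CH:8][C:4](=O)[CH2:6]1`. As drawn, from left to right, this step is a [2+2] cycloaddition of a ketene with an alkyne to a cyclobutenone.

What does the ketene carry at its two reacting carbons? In `[CH2:6]=[C:4]=O`, C4 stands between the oxygen and C6. It bears the oxygen by a double bond, has no hydrogen, and its second double bond runs to C6. C6 is a methylene end with two hydrogens and nothing else on it.

What does the alkyne carry? In `[CH:8]#[C:5][Si](C)(C)C`, the two ends differ. C5 bears the trimethylsilyl group, a silicon atom with three methyl groups on it. C8 bears one hydrogen. The triple bond C8-C5 joins the two ends.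

Which atom pairs with which? The methylene end C6 pairs with the silicon-bearing C5, and the carbonyl carbon C4 pairs with the hydrogen-bearing C8. Two bonds form, C6-C5 and C4-C8, and none breaks as drawn. Every atom of the two reactants reappears in the product, and no fragment leaves.

What becomes of the multiple bonds already there? C6-C4 drops to a single bond. C8-C5 goes from a triple bond to a double bond. The carbon-oxygen double bond is drawn the same on both sides.

What is new in the product? `C[Si](C)(C)[C:5]1=[CH:8][C:4](=O)[CH2:6]1` holds a four-membered ring of carbon atoms, closed by the two new bonds. C4 now carries its oxygen as a ring carbonyl group, and the trimethylsilyl group now sits on a ring carbon of the double bond.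

Counted from the separated molecules: electronic energies, gas phase, geometries from B3LYP-D3(BJ)/def2-SVP throughout. The barrier of this step: 20.3 kcal/mol at B3LYP-D3(BJ)/def2-SVP; 22.9 kcal/mol at B3LYP-D3(BJ)/def2-TZVP; the move, +2.6 kcal/mol. The class's own record, 51 steps computed alike: a median move of +2.9 kcal/mol, eight of ten from +2.2 kcal/mol to +3.8 kcal/mol: this step lies inside that span. Add the class's median to a barrier at B3LYP-D3(BJ)/def2-SVP: in eight of ten or more of these steps the sum lay within 0.9 kcal/mol of the barrier at B3LYP-D3(BJ)/def2-TZVP; on a next step of the class allow for as much. For this step too the sum came within the allowance: 23.2 kcal/mol, 0.3 kcal/mol from its barrier at B3LYP-D3(BJ)/def2-TZVP; without the median added the miss is 2.6 kcal/mol; this step is itself among the 51 steps counted.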